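I start at the reactant end, with two separate molecules and every bond as drawn. The step on my page is `Br[C:7]#[N+:3][O-:8].CS[C:9]1=[CH:6]C(=O)C=CC1=O>>CS[C@@:9]12C(=O)C=CC(=O)[C@@H:6]1[C:7](Br)=[N:3][O:8]2`.

The step drawn here, read from left to right, is a 1,3-dipolar cycloaddition of a nitrile oxide to an alkene.

I take the left partner apart. It is `Br[C:7]#[N+:3][O-:8]`. C7 carries the bromine and is joined to N3 by a triple bond. N3 bears the formal positive charge. O8 sits on N3 and bears the formal negative charge. The reacting chain runs C7, N3, O8.

Now the right partner, `CS[C:9]1=[CH:6]C(=O)C=CC1=O`. It is a six-membered ring of carbons with two carbonyl groups. C9 carries a sulfur with a methyl group on it. C6 carries a hydrogen. C9 and C6 are joined by a double bond. The ring holds a second double bond, and that one stays as drawn.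

What must change? I compare both partners with the right-hand side, `CS[C@@:9]12C(=O)C=CC(=O)[C@@H:6]1[C:7](Br)=[N:3][O:8]2`. C7-C6 forms. O8-C9 forms. C6-C9 drops to a single bond. C7-N3 is drawn triple on the left and double on the right. C7 keeps its bromine and C9 keeps its sulfur. Each end of the chain finds one ring carbon: C7 meets C6, and O8 meets C9. The drawn molecule on the right has a five-membered ring with one oxygen and one nitrogen in it, fused to the six-membered ring.

Now I need a scale for the climb. Energies are given in electronic energy at B3LYP-D3(BJ)/def2-SVP in the gas phase and a barrier is counted from the complex of the two partners, unless something else is named.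

Where does the transition state lie? The transition state is reached at 23% of the stretch of the path in which the bonds change.

How high does it stand? I take a barrier of 9.3 kcal/mol at B3LYP-D3(BJ)/def2-SVP in the gas phase, in electronic energy, above the complex of the two partners from the calculation. Beside it stands a barrier of 12.9 kcal/mol at ωB97M-V/def2-TZVP//B3LYP-D3(BJ)/def2-SVP in the gas phase, in electronic energy, above the complex of the two partners.

I want bond orders next. The charges are IAO charges and the bond orders are of Wiberg's kind, in the IAO basis.

Is this transition state early or late? Early or late is judged here by the bond orders: on average the two forming bonds have come 22% of their way at the transition state (early under 40%, late over 60%), which makes it early; the place on the way, in per cent of the stretch, is a second measure.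

I now read the two forming bonds by their labels, C7-C6 and O8-C9. 24% into the stretch of the path in which the bonds change, the electronic energy at B3LYP-D3(BJ)/def2-SVP in the gas phase stands at 9.3 kcal/mol above the complex of the two partners; C7-C6 is 2.17 Å long (bond order 0.30), O8-C9 is 2.49 Å long (0.14).

Along the path the bonds change in one stage.

Do C7-C6 and O8-C9 change together or one after the other? Along the path O8-C9 lags behind C7-C6.

I commit to that and move along the path. C7-C6 and O8-C9 are again the bonds to read. 100% into the stretch of the path in which the bonds change, the electronic energy at B3LYP-D3(BJ)/def2-SVP in the gas phase stands at 26.2 kcal/mol below the complex of the two partners; C7-C6 is 1.53 Å long (bond order 0.95), O8-C9 is 1.56 Å long (0.82).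

The path goes on beyond the point at 100% of that stretch: the energy there is still 3.6 kcal/mol above the minimum at the product end of the path. The step has a reaction energy of -29.8 kcal/mol at B3LYP-D3(BJ)/def2-SVP in the gas phase, in electronic energy, between the minima at the two ends of the path. For steps of this kind the more reliable ωB97M-V/def2-TZVP puts the reaction energy about 10 kcal/mol lower than B3LYP-D3(BJ)/def2-SVP does, which would make it about -40 kcal/mol for this step.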